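`CO[C:7]1([C:6]#N)[NH:5][CH:3]1N`

The reacting atoms C3, C6, C7 and N5 form a ring of four atoms at the saddle point. The reaction as drawn is `CO[C:7]1([C:6]#N)[NH:5][CH:3]1N>>[H]/[N:5]=[C:7](/OC)[CH:3](N)[C:6]#N`.

The class of this step gathers steps that start from one molecule, drawn from two public data sets and recomputed at one level, in each of which, as here, a carbon-carbon bond forms, a carbon-carbon bond breaks, a carbon-nitrogen bond breaks and a carbon-nitrogen single bond becomes a double bond. Membership goes by the changing bonds and by which of them share an atom, not by what else the molecule bears; the largest member has 10 non-hydrogen atoms.

What is the starting molecule? It holds a three-membered ring of C3, N5 and C7, with the nitrogen between the two carbons. N5 bears one hydrogen. C7 bears a methoxy group and a cyano group, whose carbon is C6. C3 bears an amino group and one hydrogen. Each ring carbon thus carries one substituent through nitrogen or oxygen, and the cyano group stands on the carbon that also bears the methoxy group.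

Which bonds change at C6? C7-C6 breaks and C3-C6 forms.

Which bonds change in the three-membered ring? C3-N5 breaks, and C7-N5 rises to a double bond.

What is new in the product? It is an open chain, an imine in which N5 bears its hydrogen and is doubly bonded to C7. C7 bears the methoxy group and C3. C3 bears the amino group, the cyano group and one hydrogen.

The two barriers told here count from the minimum at the reactant end of the path; in this class one molecule passes through the saddle point; all at B3LYP-D3(BJ)/def2-SVP in the gas phase, the geometries and harmonic frequencies too. The zero-point energy is the vibrational energy left at absolute zero; the saddle point's share less the starting point's is added to the electronic barrier. The electronic barrier of this step, 45.0 kcal/mol, becomes 42.6 kcal/mol with zero-point energy: the correction amounts to -2.4 kcal/mol. Over 151 counted steps of the class: a median correction of -3.2 kcal/mol, -4.2 kcal/mol to -2.4 kcal/mol for four in five; this step's correction lies at the upper end of that range. Taking 3.2 kcal/mol off the electronic barrier of each of these steps gave the one with zero-point energy to within 1.0 kcal/mol in at least four cases in five: the margin to keep. Tried on this step: 45.0 kcal/mol with 3.2 kcal/mol taken off comes to 41.8 kcal/mol; the calculation gives 42.6 kcal/mol: 0.8 kcal/mol off, inside the margin.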